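I am looking at `[CH:6]#[N+:5][CH2-:4].C[C:1](C)=[CH:8]C#N>>C[C:1]1(C)[CH2:4][N:5]=[CH:6][C@@H:8]1C#N`: which bonds change here, and what barrier belongs to this step?

Two bonds have to be made. C6-C8 forms between the ylide carbon C6 and the alkene carbon C8, and C4-C1 forms between the ylide carbon C4 and the alkene carbon C1. The bonds that give way are the alkene's double bond and the ylide's triple bond: C8-C1 drops to a single bond, and C6-N5 drops to a double bond. As drawn, from left to right, this step is a 1,3-dipolar cycloaddition of a nitrile ylide to an alkene.

Take the two molecules in turn. The ylide is `[CH:6]#[N+:5][CH2-:4]`, a chain of three heavy atoms. C6 is a terminal carbon with one hydrogen, joined to N5 by a triple bond. N5 stands in the middle and carries the formal positive charge. C4 is the other end, a methylene carbon with the formal negative charge, joined to N5 by a single bond. The two new bonds start from these ends, C6 and C4, and N5 makes no new bond of its own. The alkene is `C[C:1](C)=[CH:8]C#N`. Its double-bonded carbons are C1 and C8: C1 bears two methyl groups and no hydrogen, and C8 bears one hydrogen and a cyano group. The pairing as drawn puts C4 on the carbon with the two methyl groups and C6 on the carbon with the cyano group.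

The product, `C[C:1]1(C)[CH2:4][N:5]=[CH:6][C@@H:8]1C#N`, has a new five-membered ring of C1, C4, N5, C6 and C8, and it carries no formal charges. The ring holds a carbon-nitrogen double bond in place of the ylide's triple bond. C1 is now a ring carbon bearing both methyl groups, and C8 is a ring carbon bearing its hydrogen and the cyano group, drawn as a stereocentre.

Electronic energies in the gas phase, barriers from the separated molecules; both levels on geometries from B3LYP-D3(BJ)/def2-SVP. The barrier of this step: 8.7 kcal/mol at M06-2X/def2-TZVP; 8.7 kcal/mol at ωB97M-V/def2-TZVP; the move, 0.0 kcal/mol. For that change the class's median is -0.2 kcal/mol over 104 steps computed alike; eight of ten lie between -0.5 kcal/mol and +0.1 kcal/mol; this step lies inside that span. A small median move, -0.2 kcal/mol: what counts on a next step of this class computed alike is the allowance, 0.3 kcal/mol around the barrier at M06-2X/def2-TZVP with the median added: it held in eight of ten or more of these steps. For this step the sum is 8.5 kcal/mol and the barrier at ωB97M-V/def2-TZVP 8.7 kcal/mol: 0.2 kcal/mol apart, within the allowance; with nothing added the two barriers lie 0.0 kcal/mol apart; this step is one of the 104 steps counted.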